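`C1CC1[N+:4](=[CH2:8])[O-:3].O=C(C(F)(F)F)[CH:2]=[CH2:1]`

The forecaster thought of a dipole meeting an alkene made poor in electrons by its trifluoroacetyl group. It reasoned that the filled orbital of the dipole and the empty orbital of the alkene would carry the interaction. The forecaster assumed that the largest weights of these orbitals would lie on C8 (mistakenly, since in a nitrone the filled orbital is largest on the oxygen, O3) and on the unsubstituted end C1, and it reasoned from this premise that the pairing asked about here would be the reluctant one. The carbon-carbon bond was expected to be the longer of the two new bonds at the saddle point, and the carbon-oxygen bond was expected to be the shorter.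

On the height of the climb, the forecaster reasoned that additions of this type would cost a middling amount of energy. It expected the supposedly unfavourable pairing and the endo approach to add something to that amount. On the look of the saddle point, the forecaster judged that the uneven bond making and the release of energy would make the transition state early.

What do the drawn structures say? The two molecules need names, and partner A is `[CH2:8]=[N+:4]([O-:3])C1CC1`, which bears O3, N4 and C8, and partner B is `[CH2:1]=[CH:2]C(=O)C(F)(F)F`, which bears C1 and C2. The whole change is `C1CC1[N+:4](=[CH2:8])[O-:3].O=C(C(F)(F)F)[CH:2]=[CH2:1]>>O=C(C(F)(F)F)[C@@H:2]1[CH2:8][N:4](C2CC2)[O:3][CH2:1]1`. C8-C2 forms and O3-C1 forms, and the product `O=C([C@H:2]1[CH2:1][O:3][N:4](C2CC2)[CH2:8]1)C(F)(F)F` holds a ring of five atoms as drawn. C8-N4 drops to a single bond and C2-C1 drops to a single bond. The cyclopropyl group stays on N4 and the trifluoroacetyl group stays on C2. At the transition state the reacting atoms form a ring of five atoms, in the endo shape, with the carbonyl of the trifluoroacetyl group s-cis to the C2-C1 double bond.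

How long is the carbon-carbon contact at the saddle point? The optimised structure has a C8-C2 distance of 2.30 Å at the transition state. The forecast of 2.35 Å for C8-C2 was 0.05 Å too long, which counts as a hit.

How long is the carbon-oxygen contact there? The same structure shows an O3-C1 distance of 1.82 Å. On this second distance, the forecast of 2.10 Å for O3-C1 was 0.28 Å too long. At the other end of the path stand a C8-C2 distance of 1.57 Å at the product end of the path and an O3-C1 distance of 1.44 Å.

Which orbitals lie close to one another? In the calculation, the gap from the HOMO of partner A to the LUMO of partner B at B3LYP-D3(BJ)/def2-SVP, 3.5 eV, is smaller than the gap from the HOMO of partner B to the LUMO of partner A at B3LYP-D3(BJ)/def2-SVP, 7.2 eV. The flow of charge can be followed too, once the conventions are fixed: bond orders are Wiberg bond orders in the IAO basis and charges are IAO charges, at B3LYP-D3(BJ)/def2-SVP. By that count, partner A has given up 0.16 e of charge at the transition state.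

How does the saddle point move? It has a single imaginary frequency of 422i cm-1, and of the stretching of the two forming bonds in the imaginary mode, O3-C1 makes up 63%. As for the course of the path, the path has a single stage.

What does it cost to bend the two molecules into shape? Energies now come in, and they need a convention: the level is ωB97M-V/def2-TZVP//B3LYP-D3(BJ)/def2-SVP in the gas phase and the energies are given in electronic energy, unless something else is named; a barrier is counted from the separated molecules. For the two partners, the electronic distortion energy of partner A at B3LYP-D3(BJ)/def2-SVP in the gas phase, 12.4 kcal/mol, and that of partner B, 12.2 kcal/mol, are about the same. Against this cost stands an electronic interaction energy of -26.1 kcal/mol between the two distorted partners at the transition state at B3LYP-D3(BJ)/def2-SVP in the gas phase.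

What does a surrounding medium do to the climb? In the polar case, going from the gas phase to the SMD (solvation model based on density) continuum model of acetonitrile at B3LYP-D3(BJ)/def2-SVP, in electronic energy, raises the barrier, counted from the separated molecules, by 1.3 kcal/mol.

Where does the reaction end in energy? The ring closure comes with a reaction energy of -32.1 kcal/mol in electronic energy between the separate, relaxed molecules of the two sides at ωB97M-V/def2-TZVP//B3LYP-D3(BJ)/def2-SVP in the gas phase.

How high is the barrier itself? Two other functionals on the same geometry can be heard before the reference value. One of them yields a barrier of 6.3 kcal/mol in electronic energy above the separated molecules at B3LYP/6-31G(d)//B3LYP-D3(BJ)/def2-SVP in the gas phase. Another yields a barrier of 2.7 kcal/mol in electronic energy above the separated molecules at M06-2X/def2-TZVP//B3LYP-D3(BJ)/def2-SVP in the gas phase. The reference calculation arrives at a barrier of 2.9 kcal/mol in electronic energy above the separated molecules at ωB97M-V/def2-TZVP//B3LYP-D3(BJ)/def2-SVP in the gas phase. Concerning this height, the blind forecast of 15.0 kcal/mol for the barrier in electronic energy above the separated molecules at ωB97M-V/def2-TZVP//B3LYP-D3(BJ)/def2-SVP in the gas phase was 12.1 kcal/mol too high.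

How far have the two new bonds come at the saddle point? By bond order, C8-C2 has covered 31% of the way to its product bond order at the transition state, and O3-C1 has covered 55% of the way to its product bond order. For the pair as a whole, the two forming bonds have made 43% of their change in bond order on average. The place of the saddle point along the way: the blind forecast that the transition state would be early does not hold: the transition state is central.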